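`C[C:10]#[N+:4][C-:1](c1cc(F)cc(F)c1)[CH:3]=[C:9](C)[CH3:2]>>C/[CH:10]=[N:4]/[C:1](c1cc(F)cc(F)c1)=[CH:3]\[C:9](C)=[CH2:2]`

`C[C:10]#[N+:4][C-:1](c1c(F)c(F)c(F)c(F)c1F)[CH:3]=[C:9](C)[CH3:2]>>C/[CH:10]=[N:4]/[C:1](c1c(F)c(F)c(F)c(F)c1F)=[CH:3]\[C:9](C)=[CH2:2]`

Read from left to right, both reactions drawn here are of one class: each is a [1,6] shift of hydrogen from a methyl group, cis to the dipole on the far carbon of the vinyl group, to the nitrile carbon of a C-vinyl nitrile ylide, giving a 2-azatriene.

The single change between the two structures is the aryl group on C1: a ring with fluorine at its two meta positions in the 3,5-difluorophenyl member, and a ring with fluorine at all five open positions in the pentafluorophenyl member. The rest of the drawing is the same in both. Each reactant is a nitrile ylide in which C10 carries a methyl group and is triply bonded to N4, which bears the positive formal charge. N4 is bonded to C1, which bears the negative formal charge. C1 also carries the vinyl carbons C3 and C9, and C9 holds two methyl groups, one of which contains C2. In both reactions H2 passes from C2 to C10: H2-C2 breaks and H2-C10 forms. C2-C9 rises to a double bond, C3-C1 rises to a double bond, and C9-C3 drops to a single bond. The triple bond between C10 and N4 is drawn as a double bond in each product, where no formal charge remains. The aryl group stands on C1, an end of C3-C1. C1 lies two bonds from C10, through N4, and three bonds from C2, through C3 and C9. Each product is an azatriene that keeps the aryl group on C1, with C2 as a terminal methylene carbon and the former H2 on C10 beside its methyl group.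

The zero of both barriers is the reactant at its lowest located minimum; the energies at both levels rest on the geometries optimised at B3LYP-D3(BJ)/def2-SVP; the barriers are given in electronic energy, in the gas phase; a gap is called only where it is larger than 1.0 kcal/mol. At B3LYP-D3(BJ)/def2-SVP, the 3,5-difluorophenyl member has a barrier of 10.9 kcal/mol and the pentafluorophenyl member one of 12.2 kcal/mol: the 3,5-difluorophenyl member has the lower barrier, by 1.3 kcal/mol. The 3,5-difluorophenyl member comes to a barrier of 14.4 kcal/mol at ωB97M-V/def2-TZVP, the pentafluorophenyl member to one of 15.2 kcal/mol, a gap of 0.8 kcal/mol: too close to call. Going from B3LYP-D3(BJ)/def2-SVP to ωB97M-V/def2-TZVP, the barrier of the 3,5-difluorophenyl member moves by +3.5 kcal/mol, that of the pentafluorophenyl member by +3.0 kcal/mol; the gap, the pentafluorophenyl member's barrier less the 3,5-difluorophenyl member's, goes from +1.3 kcal/mol to +0.8 kcal/mol: a move of 0.5 kcal/mol. For the 123 pairs counted in this class, which 113 reactions make up, 2.9 kcal/mol is the median size of a barrier's move and 0.4 kcal/mol that of a gap's; eight of ten gaps move by 0.7 kcal/mol or less; taken over the 40 pairs whose gap is called at B3LYP-D3(BJ)/def2-SVP: the same order at ωB97M-V/def2-TZVP in 31, the other order in none, too close to call in 9; this pair is among those counted. For a further pair of this class, the estimate of the gap at ωB97M-V/def2-TZVP is the gap at B3LYP-D3(BJ)/def2-SVP, to within 0.7 kcal/mol in eight cases of ten; a barrier by itself moves by 2.9 kcal/mol in the median, at least twice as far as a gap (0.4 kcal/mol); the 0.7 kcal/mol comes from the spread of the gaps' moves and says nothing of the error of either level. The gap of this pair moves by 0.5 kcal/mol, which lies within the 0.7 kcal/mol that covers eight cases of ten; and the order that is called at B3LYP-D3(BJ)/def2-SVP cannot be called at ωB97M-V/def2-TZVP.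

How often such an estimate holds was counted on some computed cases of the class; for further cases it may hold less often.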